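`C[C:6](=[CH:1][CH-:5][N+:10](c1cccc([N+](=O)[O-])c1)=[CH2:7])[CH3:2]`

The bonds to be made and broken are H2-C7, which forms, and H2-C2, which breaks, in this reaction: `C[C:6](=[CH:1][CH-:5][N+:10](c1cccc([N+](=O)[O-])c1)=[CH2:7])[CH3:2]>>C[C:6](/[CH:1]=[CH:5]\[N:10](c1cccc([N+](=O)[O-])c1)[CH3:7])=[CH2:2]`.

As drawn, from left to right, this step is a [1,6] shift of hydrogen from a methyl group, cis to the dipole on the far carbon of the vinyl group, to the methylene end of a vinyl azomethine ylide, giving an N-methyl-1-aminodiene.

What stands on the left? One molecule, an ylide with a formal positive charge on N10 and a formal negative charge on C5. N10 bears a meta-nitrophenyl group and is drawn with a double bond to C7, a methylene carbon. C6-C1 is the vinyl double bond, and C2 is one of the two methyl carbons on C6.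

What stands on the right? Again one molecule, the aminodiene, made of the same atoms. C7 is now a methyl carbon and C2 a methylene end. The formal charges on N10 and C5 are gone.

Where does the hydrogen end up? H2 starts on C2, as one of its three hydrogens, and ends on C7, as the third hydrogen there. The two carbons stand at the ends of a chain of six atoms: C2, C6, C1, C5, N10, C7.

What happens along that chain? C2-C6 rises to a double bond. C1-C5 rises to a double bond. C6-C1 drops to a single bond. N10-C7 drops to a single bond.

How is the new diene drawn? C6 and N10 stand cis on the C1-C5 double bond.

Throughout this class one molecule becomes another; energies, geometries and harmonic frequencies alike come from B3LYP-D3(BJ)/def2-SVP, gas phase; for both reaction energies the reactant side's energy is taken off the product side's: a difference between the reactant and the product, each at its lowest located minimum.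

This step has an electronic reaction energy of -26.6 kcal/mol; with zero-point energy it stands at -24.7 kcal/mol: a correction of +1.9 kcal/mol.

With the count of molecules unchanged no vibration is won from free motion or lost to it; each vibration holds zero-point energy even at absolute zero, and the correction comes from how stiff the vibrations are on either side.

Taking every class together, over 17,607 computed steps in which one molecule becomes another, none larger than 26 non-hydrogen atoms, the corrections have their median at 0.0 kcal/mol; -0.9 kcal/mol to +1.9 kcal/mol holds four in five; so the rule by the count of molecules reads, for a step of no known class: its electronic reaction energy unchanged, with 1.9 kcal/mol as the margin.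

Counting this class alone, 127 steps give a median correction of +1.0 kcal/mol, four in five between +0.6 kcal/mol and +1.6 kcal/mol; the step told here stands over that range.

For a further step of the class: add 1.0 kcal/mol to its electronic reaction energy to obtain the one with zero-point energy; margin 0.6 kcal/mol, and at least four in five of the counted corrections lie that near the median; what the margin covers is the correction's spread, not the error of a reaction energy; this class's margin exceeds half of its median correction (0.6 kcal/mol against 1.0 kcal/mol): four in five counted steps are corrected the same way, by anything from +0.6 kcal/mol to +1.6 kcal/mol, so the class's rule gives the sign rather than the amount.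

This step by the count of molecules: -26.6 kcal/mol unchanged, against -24.7 kcal/mol from the calculation, a gap of 1.9 kcal/mol, inside the count's margin of 1.9 kcal/mol.

The class's rule on this step: -26.6 kcal/mol plus 1.0 kcal/mol gives -25.6 kcal/mol, which lies 0.9 kcal/mol from the computed -24.7 kcal/mol, outside the class's margin of 0.6 kcal/mol; of the two the class's rule lands nearer.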